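Let us put on the board the bonds that have to be broken and made in `COc1ccc([C:8]2=[C:4](C)[CH2:5][O:7][C:9](=O)[CH2:2]2)cc1>>COc1ccc([C:8]([C:4](C)=[CH2:5])=[CH2:2])cc1.O=[C:9]=[O:7]`. C2-C9 and C5-O7 break, and no new bond forms between atoms that were apart. The ring as drawn has six atoms, C8, C4, C5, O7, C9 and C2, with its one double bond between C8 and C4. C8 carries the methoxy-substituted aryl ring and C4 a methyl group. C8-C4 drops to a single bond, while C2-C8 and C4-C5 each rise to a double bond. O7-C9 rises to a double bond as well, and C9 leaves with O7 and its carbonyl oxygen as carbon dioxide. The step drawn here, read from left to right, is a retro-hetero-Diels-Alder loss of carbon dioxide from a 3,6-dihydro-2-pyranone to a diene.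

We have the saddle point and the minima on both sides optimised at B3LYP-D3(BJ)/def2-SVP, and every other level on our list is a single point on those geometries. The list runs from that level to B3LYP/def2-SVP, then to ωB97X-D/def2-SVP and ωB97X-D/def2-TZVP. How high is the saddle point above the reactant? And how far does that number differ from one level to the next?

What follows is electronic energy at B3LYP-D3(BJ)/def2-SVP in the gas phase wherever nothing else is named, with each barrier counted from the reactant at its lowest located minimum. We open with the level of the optimisation, and the calculation finds a barrier of 36.5 kcal/mol in electronic energy above the reactant at its lowest located minimum at B3LYP-D3(BJ)/def2-SVP in the gas phase. The second name on our list carries a barrier of 38.1 kcal/mol in electronic energy above the reactant at its lowest located minimum at B3LYP/def2-SVP//B3LYP-D3(BJ)/def2-SVP in the gas phase. The third name brings a barrier of 44.8 kcal/mol in electronic energy above the reactant at its lowest located minimum at ωB97X-D/def2-SVP//B3LYP-D3(BJ)/def2-SVP in the gas phase. The fourth name completes the column with a barrier of 41.9 kcal/mol in electronic energy above the reactant at its lowest located minimum at ωB97X-D/def2-TZVP//B3LYP-D3(BJ)/def2-SVP in the gas phase.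

Now we turn to the two ends of the arrow, with the diene `C=C(C)C(=C)c1ccc(OC)cc1` and carbon dioxide on the right, each relaxed on its own. We start again with the level of the optimisation, which gives a reaction energy in electronic energy between the separate, relaxed molecules of the two sides at B3LYP-D3(BJ)/def2-SVP in the gas phase that comes to 4.7 kcal/mol. Beside it we write a reaction energy in electronic energy between the separate, relaxed molecules of the two sides at B3LYP/def2-SVP//B3LYP-D3(BJ)/def2-SVP in the gas phase that comes to 0.6 kcal/mol. The third line of this column shows a reaction energy in electronic energy between the separate, relaxed molecules of the two sides at ωB97X-D/def2-SVP//B3LYP-D3(BJ)/def2-SVP in the gas phase that comes to 8.4 kcal/mol. The fourth line shows a reaction energy in electronic energy between the separate, relaxed molecules of the two sides at ωB97X-D/def2-TZVP//B3LYP-D3(BJ)/def2-SVP in the gas phase that comes to 2.1 kcal/mol.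

We go back to the barriers and take them line by line, asking which way each entry lies from the one we opened with, and by how much. For the second name on the list, set against B3LYP-D3(BJ)/def2-SVP, B3LYP/def2-SVP//B3LYP-D3(BJ)/def2-SVP raises the barrier, counted from the reactant at its lowest located minimum, by 1.6 kcal/mol, both in electronic energy in the gas phase. For the third name, set against B3LYP-D3(BJ)/def2-SVP, ωB97X-D/def2-SVP//B3LYP-D3(BJ)/def2-SVP raises the barrier, counted from the reactant at its lowest located minimum, by 8.4 kcal/mol, both in electronic energy in the gas phase. For the fourth name, set against B3LYP-D3(BJ)/def2-SVP, ωB97X-D/def2-TZVP//B3LYP-D3(BJ)/def2-SVP raises the barrier, counted from the reactant at its lowest located minimum, by 5.4 kcal/mol, both in electronic energy in the gas phase.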